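The groups next to the metal come first, as the drawing gives them: `[Rh+2:3]<-1<-2<-3<-4([O:6]C(=[O:5])C)(<-[cH]5[cH-]1[cH]4[cH]2[cH]53)<-[n:1]1c2c(c(-c3ccccc3)cc1-c1scc[cH:4]1)cccc2>>[Rh+2:3]1<-2<-3<-4<-5(<-[O:6]=C(C)[OH:5])(<-[n:1]6c7c(cccc7)c(cc6-c6[c:4]1ccs6)-c1ccccc1)<-[cH]1[cH]5[cH]2[cH]4[cH-]31`

The ligands on Rh3 at the start include cyclopentadienyl and acetate. Beside them stands N1, the ring nitrogen of a quinoline that bears a phenyl group on its far side and a thiophene ring on the carbon next to N1. The thiophene carbon joined to the quinoline has its sulfur on one flank and C4 on the other, and C4 carries H4. The whole carries one positive charge in all, and the counterion was left out.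

The source of structures and energies is a neural network potential named OrbMol v2.

The acetate sits on the metal through O6, while its carbonyl oxygen O5 points away from Rh3 as a free end.

The step is a carbon-hydrogen cleavage at rhodium in which a bound carboxylate takes the hydrogen.

In the drawing Rh3-C4 and H4-O5 form while C4-H4 breaks. At the start C4 is within reach of Rh3, a contact that is not drawn. The phenyl group and the ring carbons of the quinoline carry no label that enters the change, and the eye can stay on the atoms around Rh3.

The drawing leaves several matters open. How far has H4 travelled between C4 and O5 at the saddle point, and does it pass along a straight path? Does the acetate keep its hold on Rh3 through O6 while O5 takes up H4? Does the nitrogen stay in place as the new ring around the metal takes shape?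

The metal contact opens the account of the three points. Rh3-C4 is 2.48 Å before the step, 2.18 Å at the saddle point and 2.01 Å after the step. C4-H4 is 1.08 Å before the step and 1.29 Å at the saddle point, and H4-O5 is 1.35 Å at the saddle and 0.98 Å after the step. At the saddle point the angle C4-H4-O5 comes to 171°. For the acetate, at the transition state Rh3-O6 is 2.07 Å; it is 2.03 Å before the step and 2.14 Å after the step. The angle O6-Rh3-C4 measures 99° in the transition structure. On the quinoline side, at the transition state Rh3-N1 reads 2.11 Å; it is 2.08 Å before the step and 2.11 Å after the step. At the transition state the angle N1-Rh3-C4 is 78°, after the step 79°. The end of the drawing holds a ring through Rh3, N1 and C4, with acetic acid on the metal through O6.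

OrbMol v2 approximates ωB97M-V/def2-TZVPD; a small network trained at this level on like steps corrected the electronic energies.

Electronic energies contain no zero-point energy, and a hydrogen moves in this step.

Barriers count from the first minimum, as gas-phase electronic energy.

The step takes a climb of 5.4 kcal/mol to the saddle point.

The barrier rests on one initial conformer.

The second minimum sits 13.7 kcal/mol below the first. Opening the carboxylate chelate comes before this step and is not in the barrier.

Just this step of the cycle was calculated.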